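Bonds to make and break, read off `COC(=O)[C:3]#[N+:5][N-:9]C.N#C/[CH:1]=[CH:8]/C#N>>COC(=O)[C:3]1=[N:5][N:9](C)[C@H:8](C#N)[C@H:1]1C#N`: C3-C1 and N9-C8 are the new ones, and nothing is cut outright. C1-C8 drops to a single bond. C3-N5 is drawn triple in `C[N-][N+]#CC(=O)OC` and double in `COC(=O)C1=NN(C)[C@H](C#N)[C@H]1C#N`.

Now the partners, atom by atom. In `C[N-:9][N+:5]#[C:3]C(=O)OC`, C3 carries the methyl ester group and is triple-bonded to N5. N5 bears the formal plus charge and is joined to N9, which bears the formal minus charge and the methyl group. That makes it a nitrile imine: a chain C3, N5, N9 with N5 in the middle, and the two ends, C3 and N9, are the atoms that take on new partners.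

The other partner, `N#C/[CH:1]=[CH:8]/C#N`, is a small alkene. C1 and C8 share the double bond, each bears one hydrogen and one cyano group, and the two cyano groups are drawn trans. Swapping C1 and C8 gives the same molecule, so there is one way of joining the ends to think through: C3 goes to one alkene carbon, N9 to the other.

Nothing leaves, and the product holds every atom of both partners. The ring of the product has five atoms: C3, N5, N9, C8 and C1. In it, C3 keeps the ester group and N9 keeps the methyl group, neither nitrogen bears a formal charge, and N5 and N9 are joined by a single bond. C1 and C8 keep their cyano groups and hydrogens, and both are now stereocentres.

At the saddle point between these structures, the reacting atoms form a ring of five atoms. How high is that saddle point?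

Each number in a solvent rests on single points at the gas-phase geometries, in electronic energy at B3LYP-D3(BJ)/def2-SVP, and is set against the gas phase; the barrier is counted from the complex of the two partners; up to 0.5 kcal/mol counts as about the same. For this step the calculation gives a barrier of 5.2 kcal/mol in the gas phase. With the conductor-like model, acetonitrile lowers the barrier by 0.3 kcal/mol; toluene lowers it by 0.2 kcal/mol: both count as about the same as in the gas phase. With SMD, acetonitrile lowers the barrier by 0.1 kcal/mol; toluene raises it by 0.2 kcal/mol: both count as about the same as in the gas phase. The conductor-like model and SMD lie within 0.5 kcal/mol of each other in the barrier, for each solvent. By charge is meant the IAO charge. The labelled atoms are C3, N5 and N9 of the chain and C1 and C8 of the alkene: C3-C1 and N9-C8 form, C1-C8 drops to a single bond, and C3-N5 is drawn triple in the reactant and double in the product. Signs aside, the labelled atoms bear 0.11 e less charge at the transition state than at the reactant end of the path. Of every 100 steps computed alike whose labelled atoms bear over 0.10 e less charge, signs aside, at the transition state, acetonitrile in the conductor-like model lowers the barrier in 31, leaves it about the same in 35 and raises it in 34: this step is one of the 35 with about the same barrier; in SMD acetonitrile leaves this step's barrier about the same.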